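In `C[C:7](=[O:1])[O:5][CH2:3][CH2:6]F>>C[C:7]([OH:1])=[O:5].F[CH:6]=[CH2:3]`, the left side is fluoroethyl acetate: a fluorine sits on C6, the carbon next to C3, and C3 carries the ester oxygen O5. The step drawn here, read from left to right, is an ester pyrolysis (syn elimination of an acid from a carboxylic or carbonic ester). C6 bears H6 and one further hydrogen, C3 is a methylene carbon, and C7, the carbonyl carbon of the ester, carries a methyl group and the double-bonded O1. On the right stand two separate molecules, acetic acid and vinyl fluoride. H6 passes from C6 to O1: H6-O1 is new on the product side and H6-C6 is gone. C3-O5 breaks as well, parting the fluoroethyl fragment from the acetate fragment. C6-C3 rises to a double bond, the one in vinyl fluoride. In the acid, O5-C7 rises to a double bond and C7-O1 drops to a single bond. At the transition state the reacting atoms form a ring of six atoms. Both levels are run on one set of geometries, from B3LYP-D3(BJ)/def2-SVP; electronic energies in the gas phase are used throughout; by reaction energy is meant the difference between the separate, relaxed molecules of the two sides. From B3LYP/def2-SVP to B3LYP-D3(BJ)/def2-SVP this step's reaction energy goes from 14.6 kcal/mol to 17.8 kcal/mol, a shift of +3.2 kcal/mol. Within the class, over 220 counted steps, the shift has a median of +4.8 kcal/mol, eight of ten from +3.9 kcal/mol to +6.5 kcal/mol; this step is among those counted and lies under that span. Given a further step of the class, the class's rule gives that step's reaction energy at B3LYP-D3(BJ)/def2-SVP as the one at B3LYP/def2-SVP plus 4.8 kcal/mol, with a margin of 1.7 kcal/mol, as far as that span reaches from the median; that margin is on the change of level alone. On this step: 14.6 kcal/mol plus 4.8 kcal/mol gives 19.4 kcal/mol; the value computed at B3LYP-D3(BJ)/def2-SVP is 17.8 kcal/mol, a gap of 1.6 kcal/mol, inside the margin; a step beyond the span's end nearer the median can still lie inside the margin, which is the span's longer side.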